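Start from the drawing: `COC(OC)/[N:6]=[CH:3]/[CH:7]=[CH:4]\[O:2][SiH:5](C)C>>COC(OC)[N:6](/[CH:3]=[CH:7]\[CH:4]=[O:2])[SiH:5](C)C`. On the left, N6 carries a dimethoxymethyl group and is double-bonded to C3. C3 is joined to C7, C7 is double-bonded to C4, and C4 holds O2, which carries the dimethylsilyl group through Si5. On the right, Si5 stands on N6 next to the same dimethoxymethyl group, and O2 is a carbonyl oxygen on C4.

As drawn, from left to right, this step is a 1,5-shift of a silyl group from oxygen to nitrogen.

Reading the bonds off both sides: N6-Si5 forms and O2-Si5 breaks. C3-C7 rises to a double bond and C4-O2 rises to a double bond, while N6-C3 drops to a single bond and C7-C4 drops to a single bond.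

How high is the barrier for all this? And what happens to that number when the same saddle point is quoted in another kind of energy, or at another level?

Convention for these notes: energies are given in electronic energy at ωB97M-V/def2-TZVP//B3LYP-D3(BJ)/def2-SVP in the gas phase, unless something else is named, and a barrier is counted from the reactant at its lowest located minimum. The calculation has this step with a barrier in electronic energy above the reactant at its lowest located minimum at ωB97M-V/def2-TZVP//B3LYP-D3(BJ)/def2-SVP in the gas phase that comes to 5.2 kcal/mol.

Now the kinds of energy, one at a time. First in line, this step has a barrier in electronic energy with zero-point energy above the reactant at its lowest located minimum at ωB97M-V/def2-TZVP//B3LYP-D3(BJ)/def2-SVP in the gas phase that comes to 5.7 kcal/mol. Going from electronic energy to electronic energy with zero-point energy at B3LYP-D3(BJ)/def2-SVP in the gas phase moves the barrier, counted from the reactant at its lowest located minimum, by 0.5 kcal/mol, which counts as about the same.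

Next along, the step shows a barrier in enthalpy above the reactant at its lowest located minimum at ωB97M-V/def2-TZVP//B3LYP-D3(BJ)/def2-SVP in the gas phase that comes to 4.8 kcal/mol. Going from electronic energy to enthalpy at B3LYP-D3(BJ)/def2-SVP in the gas phase moves the barrier, counted from the reactant at its lowest located minimum, by 0.4 kcal/mol, which counts as about the same.

Then free energy, with every mode kept harmonic. The step now stands at a barrier in free energy (harmonic, 1 atm) above the reactant at its lowest located minimum at ωB97M-V/def2-TZVP//B3LYP-D3(BJ)/def2-SVP in the gas phase that comes to 7.4 kcal/mol. Going from electronic energy to free energy (harmonic, 1 atm) at B3LYP-D3(BJ)/def2-SVP in the gas phase raises the barrier, counted from the reactant at its lowest located minimum, by 2.2 kcal/mol.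

The low modes can be handled differently, after Grimme. Handled that way, the step has a barrier in free energy (low modes after Grimme, 1 atm) above the reactant at its lowest located minimum at ωB97M-V/def2-TZVP//B3LYP-D3(BJ)/def2-SVP in the gas phase that comes to 6.9 kcal/mol. Going from electronic energy to free energy (low modes after Grimme, 1 atm) at B3LYP-D3(BJ)/def2-SVP in the gas phase raises the barrier, counted from the reactant at its lowest located minimum, by 1.7 kcal/mol.

One more switch remains. The standard state of a free energy for a dissolved species is the reference concentration at which that species is taken to be present, where a gas-phase value refers to a reference pressure. With that switch, the step has a barrier in free energy (harmonic, 1 M) above the reactant at its lowest located minimum at ωB97M-V/def2-TZVP//B3LYP-D3(BJ)/def2-SVP in the gas phase that comes to 7.4 kcal/mol. Going from electronic energy to free energy (harmonic, 1 M) at B3LYP-D3(BJ)/def2-SVP in the gas phase raises the barrier, counted from the reactant at its lowest located minimum, by 2.2 kcal/mol. Bringing back the Grimme handling of the low modes gives the step a barrier in free energy (low modes after Grimme, 1 M) above the reactant at its lowest located minimum at ωB97M-V/def2-TZVP//B3LYP-D3(BJ)/def2-SVP in the gas phase that comes to 6.9 kcal/mol. Going from electronic energy to free energy (low modes after Grimme, 1 M) at B3LYP-D3(BJ)/def2-SVP in the gas phase raises the barrier, counted from the reactant at its lowest located minimum, by 1.7 kcal/mol.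

Next, the same geometries with other levels on top. Side by side, the barrier in electronic energy above the reactant at its lowest located minimum in the gas phase, always with the saddle point and the minima on both sides as optimised at B3LYP-D3(BJ)/def2-SVP, comes to 4.6 kcal/mol at B3LYP-D3(BJ)/def2-SVP, 6.0 kcal/mol at B3LYP-D3(BJ)/def2-TZVP, 6.3 kcal/mol at M06-2X/6-311+G(d,p), 5.0 kcal/mol at M06-2X/6-31G(d) and 5.2 kcal/mol at ωB97M-V/def2-TZVP.

Each of these can also be read against the level that produced the geometries. Set against B3LYP-D3(BJ)/def2-SVP, B3LYP-D3(BJ)/def2-TZVP//B3LYP-D3(BJ)/def2-SVP raises the barrier, counted from the reactant at its lowest located minimum, by 1.3 kcal/mol, both in electronic energy in the gas phase. Set against B3LYP-D3(BJ)/def2-SVP, M06-2X/6-311+G(d,p)//B3LYP-D3(BJ)/def2-SVP raises the barrier, counted from the reactant at its lowest located minimum, by 1.6 kcal/mol, both in electronic energy in the gas phase. Set against B3LYP-D3(BJ)/def2-SVP, M06-2X/6-31G(d)//B3LYP-D3(BJ)/def2-SVP moves the barrier, counted from the reactant at its lowest located minimum, by 0.4 kcal/mol, which counts as about the same, both in electronic energy in the gas phase.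

Where does the step lead once Si5 stands on N6 and C4-O2 is a carbonyl? The calculation has the step with a -1.6 kcal/mol reaction energy in electronic energy between the minima at the two ends of the path at B3LYP-D3(BJ)/def2-SVP in the gas phase. Beside it stands a 0.0 kcal/mol reaction energy in electronic energy between the minima at the two ends of the path at ωB97M-V/def2-TZVP//B3LYP-D3(BJ)/def2-SVP in the gas phase.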